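`C[CH:5]=[N+:6]=[N-:1].C[C:2](C(=O)C(F)(F)F)=[CH2:8]`

A methyl group and one hydrogen sit on C5 of the diazo compound `C[CH:5]=[N+:6]=[N-:1]`, and C5 is double-bonded to N6, the central nitrogen, which carries the formal plus charge. Next to N6 stands N1, the terminal nitrogen, with the formal minus charge and no carbon on it. The alkene `[CH2:8]=[C:2](C)C(=O)C(F)(F)F` has two hydrogens on C8, its methylene end. On C2 sit a methyl group and a carbonyl group, and that carbonyl carbon holds a trifluoromethyl group.

The step as drawn is `C[CH:5]=[N+:6]=[N-:1].C[C:2](C(=O)C(F)(F)F)=[CH2:8]>>C[C@H:5]1[N:6]=[N:1][CH2:8][C@:2]1(C)C(=O)C(F)(F)F`. The step drawn here, read from left to right, is a 1,3-dipolar cycloaddition of a diazo compound to an alkene.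

Two bonds form: C5-C2 joins the carbon of the diazo compound to the substituted alkene carbon, and N1-C8 joins the terminal nitrogen to the methylene end. C5-N6 drops to a single bond, and C2-C8 drops to a single bond. The five atoms C5, N6, N1, C8 and C2 close a ring in the drawn product `C[C@H:5]1[N:6]=[N:1][CH2:8][C@:2]1(C)C(=O)C(F)(F)F`, with N6 and N1 doubly bonded to each other. C2 carries no hydrogen there: its four neighbours are the methyl carbon, the carbonyl carbon, C5 and C8.

Here the level is B3LYP-D3(BJ)/def2-SVP in the gas phase, energies are told in electronic energy and a barrier is measured from the complex of the two partners, save where something else is named. Charges are IAO charges and bond orders are Wiberg bond orders in the IAO basis. How far apart do C5 and C2 stand, and N1 and C8, at a point on the climb? Once 27% of the stretch of the path in which the bonds change lies behind, the electronic energy at B3LYP-D3(BJ)/def2-SVP in the gas phase has come to 11.2 kcal/mol above the complex of the two partners; C5-C2 measures 2.56 Å (bond order 0.13), N1-C8 measures 2.24 Å (0.23).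

How high is the transition state? The calculation gives a 14.1 kcal/mol barrier at B3LYP-D3(BJ)/def2-SVP in the gas phase, in electronic energy, above the complex of the two partners. Beside it stands a 15.0 kcal/mol barrier at ωB97M-V/def2-TZVP//B3LYP-D3(BJ)/def2-SVP in the gas phase, in electronic energy, above the complex of the two partners.

Where does the transition state lie on the path? The transition state lies at 45% of the stretch of the path in which the bonds change.

How far have the two forming bonds come there? Early or late is judged here by the bond orders: on average the two forming bonds have come 36% of their way at the transition state (early under 40%, late over 60%), which makes it early; the place on the way, in per cent of the stretch, is a second measure. The carbonyl group on C2 is s-trans at the transition state: its oxygen lies on the side of its bond to C2 away from the double bond C2-C8. Along the path the bonds change in one stage.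

What do C5-C2 and N1-C8 measure on the far side of the transition state? Once 100% of the stretch of the path in which the bonds change lies behind, the electronic energy at B3LYP-D3(BJ)/def2-SVP in the gas phase has come to 15.9 kcal/mol below the complex of the two partners; C5-C2 measures 1.71 Å (bond order 0.85), N1-C8 measures 1.51 Å (0.97). From the point at 100% of that stretch the energy has 5.9 kcal/mol yet to fall to the minimum at the product end of the path. The step as drawn comes out at a -21.8 kcal/mol reaction energy at B3LYP-D3(BJ)/def2-SVP in the gas phase, in electronic energy, between the minima at the two ends of the path. B3LYP-D3(BJ)/def2-SVP puts this step's reaction energy too high: on the same geometries ωB97M-V/def2-TZVP gives -30.9 kcal/mol.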